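Let us begin at the board with the drawing itself: `C[C:7]#[N+:5][N-:8]/[CH:9]=[N:6]/c1ccc(Br)cc1>>C[c:7]1[n:5][n:8][cH:9][n:6]1-c1ccc(Br)cc1`. We start at the left end of the chain. C7 carries a methyl group and is drawn with a triple bond to N5, and N5 bears the formal positive charge. N8, bonded to N5, bears the formal negative charge. N8 is bonded to C9, a carbon with one hydrogen, and C9 is drawn with a double bond to N6. N6 carries a phenyl ring, and that ring has a bromine at its para position. So the methyl group sits on one end of the new connection and the aryl group on the other.

As drawn, from left to right, this step is a ring closure of an N-imidoyl nitrile imine to a 4H-1,2,4-triazole.

One bond forms, C7-N6, and it closes the chain on itself. The ring of the product as drawn has five members. C7-N5, N8-C9 and C9-N6 all stay in that ring, each with its drawn bonding rewritten. Now the questions for the saddle point. How far apart are C7 and N6 there? How much of the new bond exists by then? What has become of the three ring bonds next door? And does charge pass from N6 to C7 as the two meet?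

By bond order is meant the Wiberg bond order in the IAO basis, by charge the IAO charge, at B3LYP-D3(BJ)/def2-SVP. The optimised saddle point has C7-N6 measuring 2.45 Å at the transition state, with a bond order of 0.19 for C7-N6. C7-N6 stands at 11% of its change in bond order. Around the ring, the same structure has a bond order of 2.29 for C7-N5, a bond order of 1.27 for N8-C9 and a bond order of 1.62 for C9-N6. Where does that place the crossing on the path? The transition state is early, and the path has a single stage.

Now the charge question, atom by atom. For C7 we compare a charge of 0.11 e on C7 at the reactant end of the path with a charge of 0.17 e on C7 at the transition state. For N6 we compare a charge of -0.36 e on N6 at the reactant end of the path with a charge of -0.35 e on N6 at the transition state.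

Only now do we turn to energies, and we need the ground rules on the board. Here the level is ωB97M-V/def2-TZVP//B3LYP-D3(BJ)/def2-SVP in the gas phase, energies are told in free energy (low modes after Grimme, 1 M) and a barrier is measured from the reactant at its lowest located minimum, save where something else is named. How high is the climb to this saddle point? The calculation gives a barrier that comes to 4.8 kcal/mol in free energy (low modes after Grimme, 1 M) above the reactant at its lowest located minimum at ωB97M-V/def2-TZVP//B3LYP-D3(BJ)/def2-SVP in the gas phase. Where does the step end? The ring closes with C7-N6 measuring 1.39 Å at the product end of the path. The whole step comes out with a reaction energy that comes to -52.2 kcal/mol in free energy (low modes after Grimme, 1 M) between the reactant and the product, each at its lowest located minimum at ωB97M-V/def2-TZVP//B3LYP-D3(BJ)/def2-SVP in the gas phase.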